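`C[C:8](C)=[S+:4][O-:3].C[C:5]#[C:9]c1ccccc1F`

Look first at what sits on the atoms that will react. On the sulfine, C8 carries two methyl groups and is double-bonded to S4, and S4 bears the oxygen O3. On the alkyne, C5 carries a methyl group, while C9 carries a phenyl ring with a fluorine on the ring position next to the attachment. Here is the step as drawn: `C[C:8](C)=[S+:4][O-:3].C[C:5]#[C:9]c1ccccc1F>>C[C:8]1(C)[S:4][O:3][C:9](c2ccccc2F)=[C:5]1C`. The step drawn here, read from left to right, is a 1,3-dipolar cycloaddition of a sulfine (a thiocarbonyl oxide) to an alkyne. Two bonds form, C8-C5 and O3-C9, C8-S4 drops to a single bond, and C5-C9 drops from a triple to a double bond. The new ring holds five atoms: C8, S4, O3, C9 and C5.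

What would you expect from these structures alone? The forecaster reasoned that the two methyl groups on C8 would raise the barrier. It thought that an alkyne would be a slower partner than an alkene because the substituents would be forced into a partly bent arrangement. It also expected the aryl group to rotate somewhat out of conjugation. For the overall energy, the forecaster reasoned that two new single bonds in place of two pi bonds would be a strongly favorable exchange. It expected the weak sulfur-oxygen bond in the ring to stand against that exchange. It also expected the ring double bond, conjugated with the aryl ring, to add some stabilization.

So how high is the climb? One convention first: energies are given in electronic energy at ωB97M-V/def2-TZVP//B3LYP-D3(BJ)/def2-SVP in the gas phase, unless something else is named, and a barrier is counted from the separated molecules. For this saddle point the calculation gives a 26.1 kcal/mol barrier in electronic energy above the separated molecules at ωB97M-V/def2-TZVP//B3LYP-D3(BJ)/def2-SVP in the gas phase. On that height, the blind forecast of 23.0 kcal/mol for the barrier in electronic energy above the separated molecules at ωB97M-V/def2-TZVP//B3LYP-D3(BJ)/def2-SVP in the gas phase was 3.1 kcal/mol too low.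

Now walk through the kinds of energy. Next on the ladder comes a 27.1 kcal/mol barrier in electronic energy with zero-point energy above the separated molecules at ωB97M-V/def2-TZVP//B3LYP-D3(BJ)/def2-SVP in the gas phase. Then you reach a 26.6 kcal/mol barrier in enthalpy above the separated molecules at ωB97M-V/def2-TZVP//B3LYP-D3(BJ)/def2-SVP in the gas phase. The free energy of activation is the free-energy difference between the saddle point and the starting molecules, the quantity that governs the rate. The harmonic treatment comes to a 40.6 kcal/mol barrier in free energy (harmonic, 1 atm) above the separated molecules at ωB97M-V/def2-TZVP//B3LYP-D3(BJ)/def2-SVP in the gas phase. Handle the soft vibrations another way and you arrive at a 41.4 kcal/mol barrier in free energy (low modes after Grimme, 1 atm) above the separated molecules at ωB97M-V/def2-TZVP//B3LYP-D3(BJ)/def2-SVP in the gas phase. Change the standard state and you have a 39.5 kcal/mol barrier in free energy (low modes after Grimme, 1 M) above the separated molecules at ωB97M-V/def2-TZVP//B3LYP-D3(BJ)/def2-SVP in the gas phase. The harmonic counterpart is a 38.7 kcal/mol barrier in free energy (harmonic, 1 M) above the separated molecules at ωB97M-V/def2-TZVP//B3LYP-D3(BJ)/def2-SVP in the gas phase.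

From where do you count? Start at the complex and the same saddle point stands as a 33.3 kcal/mol barrier in electronic energy above the complex of the two partners at ωB97M-V/def2-TZVP//B3LYP-D3(BJ)/def2-SVP in the gas phase. Its free-energy counterpart is a 35.4 kcal/mol barrier in free energy (low modes after Grimme, 1 atm) above the complex of the two partners at ωB97M-V/def2-TZVP//B3LYP-D3(BJ)/def2-SVP in the gas phase. As for the gap between the two zeros, counted from the complex of the two partners the barrier in electronic energy at B3LYP-D3(BJ)/def2-SVP in the gas phase is 10.0 kcal/mol higher than counted from the separated molecules. One caution: in a basis of this size each partner borrows the other's basis functions once the two are close, which lowers the complex and the transition state by a few kcal/mol against the separated molecules (basis-set superposition).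

Where does the step lead? The path shows a reaction energy of -36.9 kcal/mol in electronic energy between the minima at the two ends of the path at ωB97M-V/def2-TZVP//B3LYP-D3(BJ)/def2-SVP in the gas phase. The geometry method has a reaction energy of -43.0 kcal/mol in electronic energy between the minima at the two ends of the path at B3LYP-D3(BJ)/def2-SVP in the gas phase. The separated species show a reaction energy of -45.2 kcal/mol in electronic energy between the separate, relaxed molecules of the two sides at ωB97M-V/def2-TZVP//B3LYP-D3(BJ)/def2-SVP in the gas phase. The blind forecast of -40.0 kcal/mol for the reaction energy in electronic energy between the separate, relaxed molecules of the two sides at ωB97M-V/def2-TZVP//B3LYP-D3(BJ)/def2-SVP in the gas phase was 5.2 kcal/mol too high.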